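The ring partner `O=C1CC[N+:8](=[CH2:9])[N-:5]1` has five ring atoms, and two of them are neighbouring nitrogens. N8 bears the formal positive charge and a double bond to the methylene carbon C9. N5 bears the formal negative charge, and its other ring neighbour is the carbonyl carbon. The alkyne `C1COC([C:7]#[CH:2])O1` has two different ends: C2 bears a hydrogen, while C7 bears a dioxolane ring through that ring's acetal carbon.

Which atoms can join? The new bonds link C9 and N5 to the two carbons of the triple bond, and there are two ways to pair them. On the substituted carbon at carbon path, C9-C7 forms and N5-C2 forms, which gives `O=C1CC[N:8]2[CH2:9][C:7](C3OCCO3)=[CH:2][N:5]12`. On the substituted carbon at nitrogen path, C9-C2 forms and N5-C7 forms, which gives `O=C1CC[N:8]2[CH2:9][CH:2]=[C:7](C3OCCO3)[N:5]12`. The names tell where C7, the carbon with the dioxolane ring, ends up: bonded to the carbon C9 or to the nitrogen N5. Either way two bonds form. C9-N8 drops to a single bond and C2-C7 drops to a double bond on both paths.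

Which pairing should come with the lower barrier? The forecaster mistook C9 for the more nucleophilic end of the ring partner; in an azomethine imine like this one, that end is the nitrogen N5. It reasoned that the negative charge would spread from N5 onto the carbonyl oxygen, and that this would leave N5 less reactive. It expected the hydrogen-bearing end C2 to be the more electrophilic end of the alkyne. It thought that the other pairing would ask the supposedly less reactive nitrogen to carry more of the early bonding. The forecaster expected that the substituted carbon at nitrogen path would have the lower barrier.

Energies are given in electronic energy at ωB97M-V/def2-TZVP//B3LYP-D3(BJ)/def2-SVP in the gas phase and a barrier is counted from the complex of the two partners, unless something else is named. On the two barriers themselves, the blind forecast that the substituted carbon at nitrogen path would have the lower barrier does not hold: the barrier in electronic energy above the complex of the two partners at ωB97M-V/def2-TZVP//B3LYP-D3(BJ)/def2-SVP in the gas phase on the substituted carbon at nitrogen path, 15.6 kcal/mol, and that on the substituted carbon at carbon path, 15.3 kcal/mol, are about the same.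

How wide is the gap? The barrier in electronic energy above the complex of the two partners at ωB97M-V/def2-TZVP//B3LYP-D3(BJ)/def2-SVP in the gas phase of the substituted carbon at carbon path and that of the substituted carbon at nitrogen path lie 0.3 kcal/mol apart, which counts as about the same. On the fork itself, the substituted carbon at carbon path and the substituted carbon at nitrogen path lie too close to name a winner.

The next question concerns the two transition states. The bond orders are of Wiberg's kind, in the IAO basis and the charges are IAO charges, at B3LYP-D3(BJ)/def2-SVP. Where do they stand on the way from the complex to the products? The transition state is early in both paths. Taking the pairing of C9 with C7, C9-C7 has covered 32% of the way to its product bond order at the transition state of the substituted carbon at carbon path, and N5-C2 has covered 25% of the way to its product bond order. In the rival pairing of C9 with C2, C9-C2 has covered 34% of the way to its product bond order at the transition state of the substituted carbon at nitrogen path, and N5-C7 has covered 22% of the way to its product bond order.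

Then the charges. The two paths are about the same in the charge on C9 and the charge on N5, all at the transition state. The alkyne carbons come next. On one path they carry -0.12 e on C7 at the transition state of the substituted carbon at carbon path and -0.16 e on C2. On the rival path they carry -0.25 e on C2 at the transition state of the substituted carbon at nitrogen path and -0.04 e on C7.

What lies at the far end of each path? Both products keep the carbonyl group and the dioxolane ring, and they differ in which alkyne carbon bears that ring next to which new bond. In the calculation, the reaction energy in electronic energy between the minima at the two ends of the path at ωB97M-V/def2-TZVP//B3LYP-D3(BJ)/def2-SVP in the gas phase on the substituted carbon at nitrogen path, -52.1 kcal/mol, is higher than that on the substituted carbon at carbon path, -53.9 kcal/mol.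

How do the barriers read with the method used for the geometries? One pairing comes to a 13.2 kcal/mol barrier in electronic energy above the complex of the two partners at B3LYP-D3(BJ)/def2-SVP in the gas phase on the substituted carbon at carbon path. The other comes to a 13.0 kcal/mol barrier in electronic energy above the complex of the two partners at B3LYP-D3(BJ)/def2-SVP in the gas phase on the substituted carbon at nitrogen path.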